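On seeing the structures, the forecaster pictured a hydroxyl group handed from one end of a three-carbon unit to the other. The drawn structures set the frame for that thought. The reactant is `C=[C:1]([OH:8])/[C:7](C)=[CH:6]\C`, in which O8 is bonded to C1, and the product is `C=[C:1]=[C:7](C)[C@@H:6](C)[OH:8]`, in which O8 is bonded to C6. Between the two pictures C1-O8 breaks and C6-O8 forms. In the reactant C7-C6 is drawn double and C1-C7 single; in the product C7-C6 is drawn single and C1-C7 double, as part of an allene. The hydrogen on O8 remains on O8 on both sides. The reacting atoms C1, C7, C6 and O8 make a ring of four atoms at the saddle point.

The forecaster reasoned that a shift of this kind would be electronically disfavoured. It thought that the migrating oxygen could bind both carbon termini only poorly through its lone pairs. The forecaster argued that charge would separate between the carbon framework and the oxygen, and that such separation would find poor stabilisation without a surrounding medium. The two methyl groups were expected to help by donating into the carbon framework. From these points the forecaster concluded that the barrier should be very high. On the balance of the two sides, the forecaster judged that the cost in conjugation would be offset by a secondary alcohol replacing an enol, so it expected a step near thermoneutral. With that balance and a symmetric-looking array of four centres, the forecaster inferred that the transition state should be central. Both partial bonds to oxygen were expected to be stretched beyond a normal single bond and close to each other in length, and the breaking one was guessed to be marginally the shorter.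

The geometry comes next. The saddle point of the calculation has lengths of 1.79 Å for C6-O8 and 1.68 Å for C1-O8 at the transition state. For the electronic description, the bond orders are of Wiberg's kind, in the IAO basis and the charges are IAO charges, at B3LYP-D3(BJ)/def2-SVP on the data set's geometries. Across the two bonds to oxygen, the calculation gives a bond order of 0.57 for C6-O8 at the transition state and a bond order of 0.61 for C1-O8. In the carbon framework it gives a bond order of 1.17 for C7-C6 and a bond order of 1.46 for C1-C7. On how the charge is spread over the ring, the calculation places -0.45 e on O8, 0.12 e on C6 and 0.19 e on C1. As an average over the bonds to oxygen, the two forming and breaking bonds have made 51% of their change in bond order on average.

The question of height remains. A word on convention: barriers are counted from the reactant as the data set optimised it on its own; unless something else is named they are given in electronic energy, in the gas phase, at B3LYP-D3/TZVP. The energies are the RGD1 data set's own, at B3LYP-D3/TZVP; the set assigned the saddle point to this reaction with a trained classifier and reports no path followed from it at a DFT level; bond orders and charges are ours, at B3LYP-D3(BJ)/def2-SVP on the data set's geometries. For the forward direction the calculation gives a 76.4 kcal/mol barrier in electronic energy at B3LYP-D3/TZVP in the gas phase (above the reactant as the data set optimised it on its own). Between the two sides it gives a 14.7 kcal/mol reaction energy in electronic energy at B3LYP-D3/TZVP in the gas phase (between the molecules of the two sides, each as the data set optimised it on its own). At this level the calculation puts the step further uphill than the forecaster's guess of near thermoneutral. For the way back it gives a reverse barrier of 61.7 kcal/mol in electronic energy at B3LYP-D3/TZVP in the gas phase (above the product as the data set optimised it on its own).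

The verdicts can now be set down item by item. On the position of the saddle point: the blind forecast that the transition state would be central holds: the transition state is central. On the forming bond: the blind forecast of 2.05 Å for C6-O8 at the transition state was 0.26 Å too long. On the breaking bond: the forecast of 1.98 Å for C1-O8 was 0.30 Å too long. On the barrier: the blind forecast of 49.0 kcal/mol for the barrier in electronic energy at B3LYP-D3/TZVP in the gas phase (above the reactant as the data set optimised it on its own) was 27.4 kcal/mol too low.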